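In `FC(F)(F)O/[CH:9]=[CH:4]/[CH:2]=[CH:7]/CCCC[CH:6]=[CH2:5]>>FC(F)(F)O[C@H:9]1[CH2:5][C@H:6]2CCCC[C@H:7]2[CH:2]=[CH:4]1` two bonds have to be made, C7-C6 and C9-C5, and what has to go is the double-bond character of C4-C9, C7-C2 and C6-C5.

The step drawn here, read from left to right, is an intramolecular Diels-Alder reaction.

Begin with the reactant, `[CH2:5]=[CH:6]CCCC/[CH:7]=[CH:2]/[CH:4]=[CH:9]/OC(F)(F)F`. It is one open chain with three carbon-carbon double bonds and a trifluoromethoxy group at one end. Reading from that end, C9 carries the oxygen of the trifluoromethoxy group and one hydrogen, and it is double-bonded to C4. C4 is joined by a single bond to C2, and C2 is double-bonded to C7. Those four carbons make up the diene, with both of its double bonds drawn trans. C4 and C2 each carry one hydrogen and nothing else. C7 carries one hydrogen and the tether, a run of four methylene groups. The tether ends at C6, which carries one hydrogen and is double-bonded to C5, a methylene end with two hydrogens and no other group. That terminal alkene is the partner of the diene, and it belongs to the same molecule.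

Now the changes. C7-C6 forms and joins the tether-bearing end of the diene to the alkene carbon that holds the tether. C9-C5 forms and joins the oxygen-bearing carbon to the methylene end. C7-C2 drops to a single bond, C4-C9 drops to a single bond and C6-C5 drops to a single bond, while C2-C4 rises to a double bond. Every atom keeps the neighbours it began with and gains the new ones, and every hydrogen stays on its carbon.

The product, `FC(F)(F)O[C@@H:9]1[CH:4]=[CH:2][C@@H:7]2CCCC[C@@H:6]2[CH2:5]1`, has two six-membered rings that share the new C7-C6 bond. One ring holds C9, C5, C6, C7, C2 and C4, with its one double bond between C2 and C4. The other ring is made up of C6, C7 and the four methylene groups of the tether. The trifluoromethoxy group stays on C9, which is now bonded to C5 and C4. C9, C6 and C7 are drawn as stereocentres in the product, each with one hydrogen. The transition state has the cis shape.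

At B3LYP-D3(BJ)/def2-SVP in the gas phase: electronic energies, counted from the minimum at the reactant end of the path; a bond's progress is the share made of its change in Wiberg bond order between the path's two ends.

14.0 kcal/mol is the barrier, -44.1 kcal/mol the reaction energy.

At the saddle point C7-C6 measures 2.27 Å (bond order 0.33) and C9-C5 measures 2.26 Å (bond order 0.34).

At the saddle point the two forming bonds have come 34% of their way on the mean; its class, 166 steps computed alike, has a median of 35%, with eight of ten from 33% to 38%: this step lies at the lower edge of that span.

Up to a reaction energy of -36.3 kcal/mol, their median, these steps make up the more downhill half, with saddle points at a median of 34%; the other half at 37%: in this class the bonds have come less far at the saddle points of the more downhill steps; this step is of the more downhill half.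

Three classes computed alike, in the order of their median reaction energies, each with that median and with the median of how far the bonds have come at its saddle points: this step's own class, 166 steps: -36.3 kcal/mol, 35%; 415 steps of the kind a 1,3-dipolar cycloaddition of a nitrone to an alkene: -20.9 kcal/mol, 39%; 143 steps of the kind a [2+2] cycloreversion of a beta-lactone to a ketene and a carbonyl compound: +25.4 kcal/mol, 62%.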